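The reaction as drawn is `O=[C:8]([CH:9]=[N+:1]=[N-:2])[CH2:3]c1ccoc1>>[N:2]#[N:1].O=[C:8]=[CH:9][CH2:3]c1ccoc1`. The step drawn here, read from left to right, is a Wolff rearrangement. In the diazo ketone on the left, the carbonyl carbon C8 stands between two carbons: the diazo carbon C9 and the methylene carbon C3. C9 bears one hydrogen and is doubly bonded to N1, which carries a formal positive charge, while the terminal atom N2 carries a formal negative charge. C3 bears two hydrogens and a five-membered furan ring, attached at a ring carbon that has no bond to the ring oxygen. Three drawn bonds are made or broken in this one step. C9-N1 breaks, and N1 and N2 leave as dinitrogen, in which N1-N2 is a triple bond. C3-C8 breaks and the new bond C3-C9 forms, so the methylene carbon passes from the carbonyl carbon to its neighbour. C8-C9 rises to a double bond, which makes the product a ketene: C8 now bears only the oxygen and C9, and C9 bears C3 and one hydrogen. The geometries come from B3LYP-D3(BJ)/def2-SVP; the barriers, electronic energies in the gas phase, count from the reactant at its lowest located minimum. This step's barrier is 43.9 kcal/mol at B3LYP-D3(BJ)/def2-SVP and 39.2 kcal/mol at B3LYP-D3(BJ)/def2-TZVP: it moves by -4.7 kcal/mol. The 107 steps of its class computed alike show -5.7 kcal/mol in the median for that change, eight of ten between -6.2 kcal/mol and -4.9 kcal/mol: this step lies over the upper end of that span. Take the barrier at B3LYP-D3(BJ)/def2-SVP of a next step computed alike and add the median of its class; the barrier at B3LYP-D3(BJ)/def2-TZVP should lie within 0.8 kcal/mol of that: the sum lay that near in eight of ten or more of the steps counted. On this step itself the barrier at B3LYP-D3(BJ)/def2-SVP lies 4.7 kcal/mol from the one at B3LYP-D3(BJ)/def2-TZVP; the median added brings it to 38.2 kcal/mol, 1.0 kcal/mol away: outside the allowance. The 107 steps counted do not include this step.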